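The bonds to be made and broken, named by their atom labels, are read from the reaction as drawn: `C=C/[CH:4]=[N+:6](\C)[CH2-:8].C[Se][CH:1]=[CH2:3]>>C=C[C@@H:4]1[N:6](C)[CH2:8][CH2:3][C@@H:1]1[Se]C`. The step drawn here, read from left to right, is a 1,3-dipolar cycloaddition of an azomethine ylide to an alkene.

Two molecules stand on the left. The ylide is an open chain of three atoms, C4, N6 and C8. C4 carries a hydrogen and a vinyl group and is doubly bonded to N6; N6 bears a methyl group and the formal positive charge; C8 is a methylene end with the formal negative charge. In the alkene, C1 carries a hydrogen and the methylseleno group, and C3 is the methylene end. One neutral molecule stands on the right: a saturated nitrogen ring with the five ring atoms C4, N6, C8, C3 and C1. C4-C1 is a new bond, joining one end of the ylide to one end of the alkene, and C8-C3 is a new bond joining the other two ends. No drawn bond is lost outright: C4-N6 drops to a single bond, and C1-C3 drops to a single bond. The formal charges on N6 and C8 are gone on the product side, where C4 and C1 are stereocentres.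

The geometries come from B3LYP-D3(BJ)/def2-SVP and stay the same at both levels; each reaction energy is taken between the separate, relaxed molecules of the two sides; electronic energies in the gas phase are used throughout. This step's reaction energy is -58.9 kcal/mol at B3LYP-D3(BJ)/def2-SVP and -52.3 kcal/mol at B3LYP-D3(BJ)/def2-TZVP: the reaction energy shifts by +6.6 kcal/mol. Among the 449 steps counted for this class, the shift has its median at +6.7 kcal/mol; +5.9 kcal/mol to +8.0 kcal/mol holds eight of ten; this step, one of those counted, lies inside that span. For a further step in this class, its reaction energy at B3LYP-D3(BJ)/def2-SVP plus 6.7 kcal/mol stands for the one at B3LYP-D3(BJ)/def2-TZVP, with a margin of 1.3 kcal/mol, that span's farthest reach from its median; what the margin covers is the shift's spread among the counted steps, not the error of either level. This step by the rule: -58.9 kcal/mol plus 6.7 kcal/mol comes to -52.2 kcal/mol; at B3LYP-D3(BJ)/def2-TZVP the calculation gives -52.3 kcal/mol; the difference, 0.1 kcal/mol, is inside the margin. On the same geometries the more reliable ωB97M-V/def2-TZVP gives this step a reaction energy of -67.3 kcal/mol.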